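Which groups sit on the reacting atoms? The drawing settles that: `CC(C)[N:2]=[N+:4]=[N-:7].COC(=O)C[C:1]#[CH:5]>>COC(=O)C[c:1]1[n:2](C(C)C)[n:4][n:7][cH:5]1`. N2 carries the isopropyl group. C1 carries a methylene that leads on to the ester group, and C5 carries one hydrogen. Two bonds must form, N2-C1 and N7-C5, and the ring of the product has five atoms, so the isopropyl group and the side chain stand on neighbouring ring atoms.

The step drawn here, read from left to right, is a 1,3-dipolar cycloaddition of an azide to an alkyne.

From these structures one would expect the barrier of a plain alkyl azide meeting an unactivated alkyl alkyne. The forecaster reasoned that the methylene spacer would leave the ester group only a small inductive pull on the triple bond. The forecaster reasoned that two pi systems would have to bend before bonding paid off. The forecaster reasoned that two pi bonds would give way to two sigma bonds and that the azide would lose its cumulated arrangement. The forecaster expected the neighbouring substituents on the ring to raise the barrier slightly and to make the reaction slightly less favourable.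

What must be settled before any height means something? Which energy it is, and from where it is counted. Energies are given in electronic energy at ωB97M-V/def2-TZVP//B3LYP-D3(BJ)/def2-SVP in the gas phase and a barrier is counted from the separated molecules, unless something else is named. How high, then, is the saddle point? The calculation gives a barrier of 17.5 kcal/mol in electronic energy above the separated molecules at ωB97M-V/def2-TZVP//B3LYP-D3(BJ)/def2-SVP in the gas phase. On the height itself, the blind forecast of 27.0 kcal/mol for the barrier in electronic energy above the separated molecules at ωB97M-V/def2-TZVP//B3LYP-D3(BJ)/def2-SVP in the gas phase proved 9.5 kcal/mol too high.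

What do vibrations do to that figure? The zero-point correction leads to a barrier of 18.7 kcal/mol in electronic energy with zero-point energy above the separated molecules at ωB97M-V/def2-TZVP//B3LYP-D3(BJ)/def2-SVP in the gas phase. Next stands a barrier of 18.2 kcal/mol in enthalpy above the separated molecules at ωB97M-V/def2-TZVP//B3LYP-D3(BJ)/def2-SVP in the gas phase. Free energy is the next question, and the answer is a barrier of 31.1 kcal/mol in free energy (harmonic, 1 atm) above the separated molecules at ωB97M-V/def2-TZVP//B3LYP-D3(BJ)/def2-SVP in the gas phase.

The treatment of low modes after Grimme gives each vibration an entropy between that of a harmonic oscillator and that of a free rotor, closer to the rotor the softer the vibration, while zero-point energy and enthalpy stay harmonic. That treatment yields a barrier of 32.1 kcal/mol in free energy (low modes after Grimme, 1 atm) above the separated molecules at ωB97M-V/def2-TZVP//B3LYP-D3(BJ)/def2-SVP in the gas phase. And the standard state? The harmonic treatment now comes to a barrier of 29.2 kcal/mol in free energy (harmonic, 1 M) above the separated molecules at ωB97M-V/def2-TZVP//B3LYP-D3(BJ)/def2-SVP in the gas phase. The Grimme treatment comes to a barrier of 30.2 kcal/mol in free energy (low modes after Grimme, 1 M) above the separated molecules at ωB97M-V/def2-TZVP//B3LYP-D3(BJ)/def2-SVP in the gas phase.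

From where is the climb counted? How far apart do the two zeros lie? Counted from the complex of the two partners the barrier in electronic energy at B3LYP-D3(BJ)/def2-SVP in the gas phase is 9.2 kcal/mol higher than counted from the separated molecules. One caution: in a basis of this size each partner borrows the other's basis functions once the two are close, which lowers the complex and the transition state by a few kcal/mol against the separated molecules (basis-set superposition). Returning to the energies used so far, the complex has a barrier of 24.0 kcal/mol in electronic energy above the complex of the two partners at ωB97M-V/def2-TZVP//B3LYP-D3(BJ)/def2-SVP in the gas phase. For free energy the same zero has a barrier of 24.9 kcal/mol in free energy (harmonic, 1 atm) above the complex of the two partners at ωB97M-V/def2-TZVP//B3LYP-D3(BJ)/def2-SVP in the gas phase.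

Where does the step lead? The path ends with a reaction energy that comes to -70.3 kcal/mol in electronic energy between the minima at the two ends of the path at ωB97M-V/def2-TZVP//B3LYP-D3(BJ)/def2-SVP in the gas phase. Beside it stands a reaction energy that comes to -68.4 kcal/mol in electronic energy between the minima at the two ends of the path at B3LYP-D3(BJ)/def2-SVP in the gas phase. The two sides apart have a reaction energy that comes to -77.1 kcal/mol in electronic energy between the separate, relaxed molecules of the two sides at ωB97M-V/def2-TZVP//B3LYP-D3(BJ)/def2-SVP in the gas phase. The blind forecast of -62.0 kcal/mol for the reaction energy in electronic energy between the separate, relaxed molecules of the two sides at ωB97M-V/def2-TZVP//B3LYP-D3(BJ)/def2-SVP in the gas phase proved 15.1 kcal/mol too high.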